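Let us start with what is drawn on the board. In the diene `Cl[C:3]1=[CH:2][CH:8]=[CH:7]C1` the chlorine sits on C3, one end of the diene, and C7, the other end, carries only hydrogen. An unlabelled methylene group joins C3 and C7 and closes the five-membered ring. In the alkene `O=C[C:1](Br)=[CH2:6]`, C1 carries both the bromine and the formyl group, and C6 is the bare methylene end.

The two diene ends have to meet the two alkene ends, and there are two ways to pair them. In the ortho pairing, C3-C1 and C7-C6 form, as in `Cl[C:3]1=[CH:2][CH:8]=[CH:7]C1.O=C[C:1](Br)=[CH2:6]>>O=C[C@:1]1(Br)[C@@:3]2(Cl)C[C@H:7]([CH:8]=[CH:2]2)[CH2:6]1`; the new bond C3-C1 joins the two carbons that bear halogens. In the meta pairing, C3-C6 and C7-C1 form, as in `Cl[C:3]1=[CH:2][CH:8]=[CH:7]C1.O=C[C:1](Br)=[CH2:6]>>O=C[C@@:1]1(Br)[C@@H:7]2C[C@@:3](Cl)([CH:2]=[CH:8]2)[CH2:6]1`. Two bonds form in either pairing. C1-C6 drops to a single bond, C3-C2 and C8-C7 drop to single bonds, and C2-C8 rises to a double bond.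

Each pairing then goes by two names, endo and exo, and that leaves us four paths. The endo ortho path ends at `O=C[C@@]1(Br)C[C@H]2C=C[C@]1(Cl)C2`, the endo meta path at `O=C[C@]1(Br)C[C@]2(Cl)C=C[C@H]1C2`, the exo ortho path at `O=C[C@]1(Br)C[C@H]2C=C[C@]1(Cl)C2` and the exo meta path at `O=C[C@]1(Br)C[C@@]2(Cl)C=C[C@@H]1C2`. On all four the reacting atoms form a ring of six atoms at the transition state, with the diene s-cis.

We write three questions on the board. How long are the new bonds at each transition state? How high is each barrier? Which of the two new bonds has come further on each path? For that last question we note that the bond orders are of Wiberg's kind, in the IAO basis and the charges are IAO charges, at B3LYP-D3(BJ)/def2-SVP.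

We need heights as well, and energies are given in electronic energy at ωB97M-V/def2-TZVP//B3LYP-D3(BJ)/def2-SVP in the gas phase, unless something else is named, and a barrier is counted from the separated molecules.

Now we walk the paths one at a time, starting with the ortho pairing under the endo name. The optimised structure has lengths of 2.85 Å for C3-C1 and 2.00 Å for C7-C6 at the transition state of the endo ortho path. The climb comes to a barrier of 10.7 kcal/mol in electronic energy above the separated molecules at ωB97M-V/def2-TZVP//B3LYP-D3(BJ)/def2-SVP in the gas phase on the endo ortho path.

Next we swap the pairing and keep the endo name. Here the calculation shows lengths of 2.03 Å for C3-C6 and 2.58 Å for C7-C1 at the transition state of the endo meta path. This path has a barrier of 12.1 kcal/mol in electronic energy above the separated molecules at ωB97M-V/def2-TZVP//B3LYP-D3(BJ)/def2-SVP in the gas phase on the endo meta path.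

Then we go back to the ortho pairing under the exo name, where we find lengths of 2.80 Å for C3-C1 and 1.98 Å for C7-C6 at the transition state of the exo ortho path. The path comes to a barrier of 11.3 kcal/mol in electronic energy above the separated molecules at ωB97M-V/def2-TZVP//B3LYP-D3(BJ)/def2-SVP in the gas phase on the exo ortho path.

Then comes the meta pairing under the exo name, with lengths of 2.01 Å for C3-C6 and 2.60 Å for C7-C1 at the transition state of the exo meta path. That path shows a barrier of 11.7 kcal/mol in electronic energy above the separated molecules at ωB97M-V/def2-TZVP//B3LYP-D3(BJ)/def2-SVP in the gas phase on the exo meta path.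

Where does that leave the two ortho paths? The barrier in electronic energy above the separated molecules at ωB97M-V/def2-TZVP//B3LYP-D3(BJ)/def2-SVP in the gas phase of the endo ortho path and that of the exo ortho path lie 0.6 kcal/mol apart, which counts as about the same. The endo ortho path and the exo ortho path lie too close to name a winner.

Now we set the endo pair side by side: the barrier in electronic energy above the separated molecules at ωB97M-V/def2-TZVP//B3LYP-D3(BJ)/def2-SVP in the gas phase on the endo meta path, 12.1 kcal/mol, is higher than that on the endo ortho path, 10.7 kcal/mol. Across the names, the barrier in electronic energy above the separated molecules at ωB97M-V/def2-TZVP//B3LYP-D3(BJ)/def2-SVP in the gas phase on the endo ortho path, 10.7 kcal/mol, and that on the exo meta path, 11.7 kcal/mol, are about the same.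

Which bond has come further at each saddle point? For the ortho pairing, C7-C6 is further along than C3-C1 at the transition state of the endo ortho path, and C7-C6 is further along than C3-C1 at the transition state of the exo ortho path. For the meta pairing, at the transition state of the endo meta path, C3-C6 is further along than C7-C1, and at the transition state of the exo meta path, C3-C6 is further along than C7-C1.

What charge do the two alkene ends carry there? In the ortho pairing we read -0.16 e on C1 at the transition state of the endo ortho path beside -0.23 e on C6. In the meta pairing we read -0.24 e on C6 at the transition state of the endo meta path beside -0.14 e on C1.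

And where on the way to the products do these saddle points stand? The transition state is early in all four paths.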